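The reactant `C[C:4]1=[CH:3][CH2:10][S:5](=O)(=O)[CH2:6][CH:8]=[C:2]1C` is a seven-membered ring with one sulfur atom, S5, which bears two oxygen atoms and is flanked by the methylene carbons C10 and C6. Next to C10 stands the alkene carbon C3, which bears one hydrogen, and next to C6 stands the alkene carbon C8, also with one hydrogen. The remaining ring atoms, C4 and C2, are joined to each other, and each carries a methyl group. The reaction as drawn is `C[C:4]1=[CH:3][CH2:10][S:5](=O)(=O)[CH2:6][CH:8]=[C:2]1C>>C/[C:4]([CH:3]=[CH2:10])=[C:2](\C)[CH:8]=[CH2:6].O=[S:5]=O`. As drawn, from left to right, this step is a cheletropic loss of sulfur dioxide from a 2,7-dihydrothiepine 1,1-dioxide to a hexa-1,3,5-triene whose middle double bond is cis along the chain. In the triene that forms, the chain runs cis through the middle double bond, so the two other groups on that bond, one of them a methyl group, stand cis to each other; whether the bond is labelled E or Z depends only on the priority ranks of its groups. Both bonds to the ring sulfur break: C10-S5 and C6-S5 are lost, and S5 departs with its two oxygen atoms as sulfur dioxide. In the six-carbon chain that remains, C10-C3 rises to a double bond, as does C8-C6, and C4-C2 rises to a double bond between the two methyl-bearing carbons. C3-C4 drops to a single bond, and so does C2-C8. C10 and C6 are now terminal methylene carbons. Gas phase, electronic energies, barriers from the reactant at its lowest located minimum; the geometries come from B3LYP-D3(BJ)/def2-SVP. From M06-2X/def2-TZVP to ωB97M-V/def2-TZVP this step's barrier goes from 37.5 kcal/mol to 40.3 kcal/mol: by +2.8 kcal/mol. The 109 steps of its class computed alike show +2.7 kcal/mol in the median for that change, eight of ten between +2.5 kcal/mol and +3.0 kcal/mol: this step lies inside that span. For a next step computed alike expect the barrier at ωB97M-V/def2-TZVP within 0.3 kcal/mol of its barrier at M06-2X/def2-TZVP plus the class's median: of the steps counted, eight of ten or more bear that out. Left as it stands, this step's 37.5 kcal/mol at M06-2X/def2-TZVP lies 2.8 kcal/mol from its barrier at ωB97M-V/def2-TZVP; adding the median gives 40.2 kcal/mol and leaves 0.1 kcal/mol: within the allowance. The 109 steps counted do not include this step.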